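What happens to this sulfilimine when it gives off propene, and how high is the barrier to that step?

Let us begin with what sits on the reacting atoms in the drawing `C[CH:6]([CH3:7])[S@@:1](C)=[N:2]C(=O)c1cc(F)cc(F)c1>>C[CH:6]=[CH2:7].C[S:1][NH:2]C(=O)c1cc(F)cc(F)c1`. Sulfur S1 carries three groups: a methyl group, the secondary carbon C6, and N2, to which it is drawn with a double bond. S1 is also drawn as a stereocentre. C6 is the central carbon of an isopropyl group, so it bears one hydrogen and a methyl group besides C7. C7 is the other methyl carbon of that isopropyl group, and H7 is one of its three hydrogens. N2 carries, besides S1, an acyl group: a carbonyl carbon attached to a phenyl ring with a fluorine atom at each of the two meta positions.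

The step drawn here, read from left to right, is a syn elimination of a sulfilimine over five centres, the nitrogen taking the beta hydrogen, giving an alkene and a sulfenamide.

You can name the changes from the labels on the two sides. H7-C7 breaks and H7-N2 forms. C6-S1 breaks, which detaches the three-carbon fragment from sulfur. C7-C6 rises to a double bond, and in propene C7 is a methylene end while C6 bears the methyl group and one hydrogen. In the sulfenamide, S1 now bears the methyl group and a single bond to N2, and N2 bears the former H7 and the acyl group.

The geometries come from B3LYP-D3(BJ)/def2-SVP; the barriers, electronic energies in the gas phase, count from the reactant at its lowest located minimum.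

Between M06-2X/def2-TZVP and ωB97M-V/def2-TZVP this step's barrier moves by +1.4 kcal/mol: from 33.3 kcal/mol to 34.7 kcal/mol.

The moves of 95 steps computed alike in its class have the median +1.2 kcal/mol; the middle eight tenths reach from +0.8 kcal/mol to +1.6 kcal/mol: this step lies inside that span.

The barrier at ωB97M-V/def2-TZVP of a next step computed alike is estimated by its barrier at M06-2X/def2-TZVP with the class's median added, give or take 0.4 kcal/mol: in the class itself that held for eight of ten or more of the steps.

With nothing added this step's barriers at M06-2X/def2-TZVP and at ωB97M-V/def2-TZVP lie 1.4 kcal/mol apart; with the median added the sum reads 34.5 kcal/mol and misses by 0.2 kcal/mol: within the allowance.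

This step does not belong to the 95 steps counted.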